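`C[C:9](C)=[CH2:2].C[N:5](N)[C:7](=O)O`

Notes to self, one saddle point at several levels. C9 carries two methyl groups and is double-bonded to C2, a methylene end. N5 carries a methyl group and an amino group, and it is bonded to C7, which also bears a carbonyl oxygen and a hydroxyl group. The step as drawn: `C[C:9](C)=[CH2:2].C[N:5](N)[C:7](=O)O>>C[C:9](C)([CH2:2][C:7](=O)O)[N:5](C)N`. Reading across the arrow, two bonds form and one breaks: C7-C2 forms, N5-C9 forms, N5-C7 breaks, and C9-C2 drops to a single bond. In the product, C9 bears the two methyl groups, C2 and N5. C2 is now a methylene link between C9 and C7, and C7 keeps its carbonyl oxygen and hydroxyl group. N5 keeps its methyl and amino groups. At the saddle point the reacting atoms form a ring of four atoms: C2, C9, N5 and C7.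

The saddle point and the minima on both sides were optimised at B3LYP-D3(BJ)/def2-SVP in the gas phase, and every other level here is a single point on those geometries. The drawing tells me which bonds change and gives me no energy. How high is this saddle point, and how far does that number differ from level to level? Barriers are counted from the separated molecules; unless something else is named they are given in electronic energy, in the gas phase, at B3LYP-D3(BJ)/def2-SVP.

Shifts first. Start with the level that shares its basis set with the geometry's own level: set against B3LYP-D3(BJ)/def2-SVP, B3LYP/def2-SVP//B3LYP-D3(BJ)/def2-SVP raises the barrier, counted from the separated molecules, by 9.3 kcal/mol, both in electronic energy in the gas phase. Two levels remain, and they share a basis set with each other. Taking them one functional at a time, set against B3LYP-D3(BJ)/def2-SVP, M06-2X/def2-TZVP//B3LYP-D3(BJ)/def2-SVP raises the barrier, counted from the separated molecules, by 5.0 kcal/mol, both in electronic energy in the gas phase. For the remaining one, set against B3LYP-D3(BJ)/def2-SVP, ωB97M-V/def2-TZVP//B3LYP-D3(BJ)/def2-SVP raises the barrier, counted from the separated molecules, by 3.6 kcal/mol, both in electronic energy in the gas phase.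

Now the heights themselves, in the same order, starting from the geometry's own level: the barrier in electronic energy above the separated molecules in the gas phase, always with the saddle point and the minima on both sides as optimised at B3LYP-D3(BJ)/def2-SVP, comes to 51.5 kcal/mol at B3LYP-D3(BJ)/def2-SVP, 60.8 kcal/mol at B3LYP/def2-SVP, 56.6 kcal/mol at M06-2X/def2-TZVP and 55.1 kcal/mol at ωB97M-V/def2-TZVP.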